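Look at this step with me, and keep your eyes on the structures: `C[C:8]([CH:9]=[CH2:7])=[CH2:5].N#C[C:1]#[CH:2]>>C[C:8]1=[CH:9][CH2:7][C:1](C#N)=[CH:2][CH2:5]1`. The forecaster thought at once that the cyano group on C1 would pull density out of the triple bond and lower the empty orbital of the alkyne. As drawn, from left to right, this step is a Diels-Alder reaction with an alkyne as the dienophile. Partner A is `[CH2:7]=[CH:9][C:8](=[CH2:5])C`, which bears C5, C7, C8 and C9, and partner B is `[CH:2]#[C:1]C#N`, which bears C1 and C2.

What can you read straight off the drawing? The methyl group stands on C8, the cyano group stands on C1, and C2 carries the terminal hydrogen of the alkyne. C7-C1 and C5-C2 are the two new bonds, and the product is a six-membered ring. C9-C8 rises to a double bond, while C7-C9 and C8-C5 drop to single bonds. The triple bond between C1 and C2 ends up as a ring double bond that still carries the cyano group on C1.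

How high should the climb be? The forecaster reasoned that the methyl group on C8 would push density into the diene and raise its filled orbital. It argued that this filled orbital and the empty orbital of partner B should be well matched. It also judged that an alkyne should react sluggishly and that the addition should lose much entropy. From these points it concluded with a single figure for the free-energy barrier.

And the two new bonds? The forecaster reasoned that the cyano group should polarise the triple bond and leave C2 as the more electrophilic end. It argued that the methyl group should enrich C5, the diene end next to C8. It concluded that C5-C2 should be the shorter bond at the transition state and that C7-C1 should lag, and it guessed a length for each. As for the look of the transition state, the forecaster reasoned that a ring-forming step that gives up energy and partial bonds still long should place it early.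

Now you turn to the calculation. The setting, unless another is named: free energy (low modes after Grimme, 1 M), M06-2X/def2-TZVP//B3LYP-D3(BJ)/def2-SVP, the gas phase, with a barrier measured from the separated molecules.

Where does the whole step end? The calculation arrives at a -51.4 kcal/mol reaction energy between the separate, relaxed molecules of the two sides, in free energy (low modes after Grimme, 1 M) at M06-2X/def2-TZVP//B3LYP-D3(BJ)/def2-SVP in the gas phase.

What does it cost to bring the two molecules into the shape of the saddle point? The 15.0 kcal/mol of electronic energy to distort partner A, the 11.5 kcal/mol of electronic energy to distort partner B and the electronic interaction energy of -13.2 kcal/mol between them add up to the barrier of 13.3 kcal/mol in electronic energy above the separated molecules at B3LYP-D3(BJ)/def2-SVP in the gas phase.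

Now the climb in free energy. On the geometries optimised at B3LYP-D3(BJ)/def2-SVP, the saddle point's and those of the minima on both sides, the barrier in free energy (low modes after Grimme, 1 M) above the separated molecules in the gas phase comes to 23.1 kcal/mol at B3LYP-D3(BJ)/def2-SVP, 25.5 kcal/mol at B3LYP-D3(BJ)/def2-TZVP, 29.7 kcal/mol at ωB97M-V/def2-TZVP, 28.9 kcal/mol at ωB97X-D/6-311+G(d,p) and 29.1 kcal/mol at M06-2X/def2-TZVP. The blind forecast of 24.0 kcal/mol for the barrier in free energy (low modes after Grimme, 1 M) above the separated molecules at M06-2X/def2-TZVP//B3LYP-D3(BJ)/def2-SVP in the gas phase lies 5.1 kcal/mol under the calculated value.

What about the geometry? The optimised saddle point has C7-C1 at 2.56 Å at the transition state. The forecast of 2.35 Å for C7-C1 is 0.21 Å shorter than the calculated value. The second new bond comes out as C5-C2 at 2.10 Å. The forecast of 2.18 Å for C5-C2 is 0.08 Å longer than the calculated value and counts as a hit. For scale, the finished ring carries C7-C1 at 1.51 Å at the product end of the path and C5-C2 at 1.50 Å.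

How far have the two new bonds come? Bond orders are Wiberg bond orders in the IAO basis and charges are IAO charges, at B3LYP-D3(BJ)/def2-SVP. The bond order of C7-C1 at the transition state, 0.19, is smaller than that of C5-C2, 0.39. C7-C1 has made 18% of its change in bond order at the transition state, and C5-C2 has made 38% of its change in bond order. On average the two forming bonds stand at 28% of their change in bond order. The blind forecast that the transition state would be early holds: this is an early transition state.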